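Look at what you find on and beside the reacting atoms in the step as drawn: `N#CC[C@H:3]1[CH2:1][O:9][C:6]1=O>>N#CC[CH:3]=[CH2:1].O=[C:6]=[O:9]`. The step drawn here, read from left to right, is a loss of carbon dioxide from a beta-lactone ([2+2] cycloreversion to an alkene). What does the reactant hold? It is a four-membered ring of C1, O9, C6 and C3. C6 is the carbonyl carbon, and it is bonded to the ring oxygen O9. C1 is a methylene group bonded to O9. C3 carries one hydrogen and a cyanomethyl chain, whose cyano group stands one carbon away from the ring, and it is the stereocentre of the molecule. Which bonds change? C3-C6 breaks, and C1-O9 breaks. What do you get? C3-C1 rises to a double bond, which gives you the alkene, with C1 as its methylene end. O9-C6 rises to a double bond, which gives you carbon dioxide, made of C6, O9 and the carbonyl oxygen. Barriers are heights above the reactant at its lowest located minimum; one level serves throughout, B3LYP-D3(BJ)/def2-SVP, and the energies are electronic; a solvent model enters by single points alone, on the geometries optimised in the gas phase. For this step the calculation gives a barrier of 40.3 kcal/mol in the gas phase and of 39.7 kcal/mol in a conductor-like polarizable continuum model of toluene; the shift with the change of medium is -0.6 kcal/mol. In the class as counted, 172 steps, the barrier shifts by a median of -2.1 kcal/mol, in eight of ten steps by -3.5 kcal/mol to -0.3 kcal/mol; this step, itself counted, lies within that span. When a further step of the class is taken up, the class's rule gives that step's barrier in the conductor-like model of toluene as the one in the gas phase less 2.1 kcal/mol, in most cases within 1.8 kcal/mol, the span's greatest distance from the median; the margin is as wide as the shift scatters in the class and says nothing of a model's accuracy; the margin of this class is larger than half of its median shift (1.8 kcal/mol against 2.1 kcal/mol): in eight of ten counted steps the barrier shifts the same way, by -3.5 kcal/mol at one end and -0.3 kcal/mol at the other. Taking this step as the case, 40.3 kcal/mol less 2.1 kcal/mol is 38.2 kcal/mol, while the conductor-like model of toluene gives 39.7 kcal/mol; the gap, 1.5 kcal/mol, lies inside the margin; the barrier in the gas phase, left as it is, lies 0.6 kcal/mol from the value computed in the conductor-like model of toluene: nearer than the rule's estimate.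

How often such an estimate holds was counted on some computed cases of the class; for further cases it may hold less often.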